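Start with the drawing: `c1csc([C:8]#[N+:4][O-:6])c1.C[C:7]#[C:1]CO>>C[c:7]1[o:6][n:4][c:8](-c2cccs2)[c:1]1CO`. On the left, C8 carries a thiophene ring, attached through the ring carbon next to the sulfur. A triple bond joins C8 to N4, and N4 bears O6, with a formal plus charge on N4 and a formal minus charge on O6. In the second molecule a triple bond joins C7 and C1. C7 carries a methyl group and C1 carries a hydroxymethyl group. On the right, C8, N4, O6, C7 and C1 stand in one five-membered ring, and each group has stayed on its carbon. You can read the new connections straight off the labels: C8-C1 forms and O6-C7 forms, two new bonds in all.

The step drawn here, read from left to right, is a 1,3-dipolar cycloaddition of a nitrile oxide to an alkyne.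

The saddle point and the minima on both sides were optimised at B3LYP-D3(BJ)/def2-SVP, in the gas phase. At that saddle point the reacting atoms form a ring of five atoms. Every other level you meet here is a single point on those same structures. So what is open? How high is the barrier at the level of the optimisation? What do the single points give? And how far does each one stand from that first value?

Unless something else is named, an energy here is an electronic energy at B3LYP-D3(BJ)/def2-SVP in the gas phase and a barrier is counted from the separated molecules. For the optimised structures themselves, the calculation arrives at a barrier that comes to 10.2 kcal/mol above the separated molecules, in electronic energy at B3LYP-D3(BJ)/def2-SVP in the gas phase.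

Now the single points, one level at a time. The first of them yields a barrier that comes to 8.2 kcal/mol above the separated molecules, in electronic energy at B3LYP-D3(BJ)/6-31G(d)//B3LYP-D3(BJ)/def2-SVP in the gas phase. The second yields a barrier that comes to 12.7 kcal/mol above the separated molecules, in electronic energy at PBE0-D3(BJ)/def2-TZVP//B3LYP-D3(BJ)/def2-SVP in the gas phase. The third yields a barrier that comes to 17.8 kcal/mol above the separated molecules, in electronic energy at M06-2X/def2-TZVP//B3LYP-D3(BJ)/def2-SVP in the gas phase.

What about the two ends of the path? Take the product and the separated reactants, at the same levels and in the same order. The optimised minima have a -82.8 kcal/mol reaction energy between the separate, relaxed molecules of the two sides, in electronic energy at B3LYP-D3(BJ)/def2-SVP in the gas phase. The first single point yields a -86.5 kcal/mol reaction energy between the separate, relaxed molecules of the two sides, in electronic energy at B3LYP-D3(BJ)/6-31G(d)//B3LYP-D3(BJ)/def2-SVP in the gas phase. The second yields a -85.3 kcal/mol reaction energy between the separate, relaxed molecules of the two sides, in electronic energy at PBE0-D3(BJ)/def2-TZVP//B3LYP-D3(BJ)/def2-SVP in the gas phase. The third yields a -81.1 kcal/mol reaction energy between the separate, relaxed molecules of the two sides, in electronic energy at M06-2X/def2-TZVP//B3LYP-D3(BJ)/def2-SVP in the gas phase.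

Back to the barrier, then: how far does each single point stand from the level of the optimisation? With B3LYP-D3(BJ)/def2-SVP as the reference, B3LYP-D3(BJ)/6-31G(d)//B3LYP-D3(BJ)/def2-SVP gives a barrier, counted from the separated molecules, that is 2.0 kcal/mol lower, in electronic energy in the gas phase. Next, with B3LYP-D3(BJ)/def2-SVP as the reference, PBE0-D3(BJ)/def2-TZVP//B3LYP-D3(BJ)/def2-SVP gives a barrier, counted from the separated molecules, that is 2.5 kcal/mol higher, in electronic energy in the gas phase. And for the third, with B3LYP-D3(BJ)/def2-SVP as the reference, M06-2X/def2-TZVP//B3LYP-D3(BJ)/def2-SVP gives a barrier, counted from the separated molecules, that is 7.6 kcal/mol higher, in electronic energy in the gas phase.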